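`CC[C:2](C)=[C:3]=O.CC(C)[CH:4]=[O:1]`

Which bonds have to be made and broken when these two molecules combine, and what happens at C2-C4, C3-O1, C2-C3 and C4-O1?

Let us take it from the drawing. The step as drawn is `CC[C:2](C)=[C:3]=O.CC(C)[CH:4]=[O:1]>>CC[C@:2]1(C)[C:3](=O)[O:1][C@@H:4]1C(C)C`.

The step drawn here, read from left to right, is a [2+2] cycloaddition of a ketene with a carbonyl compound to a beta-lactone.

Two bonds form, C2-C4 and C3-O1, and both are new on the product side. No atom leaves its partner, and no bond is gone altogether. C2-C3 drops to a single bond, and C4-O1 drops to a single bond.

Two molecules stand on the left. In the ketene, C2 is doubly bonded to C3, and C3 is doubly bonded to an oxygen atom that carries no label. C2 also bears an ethyl group and a methyl group. The partner is an aldehyde: C4 is doubly bonded to O1, and C4 also bears one hydrogen and an isopropyl group.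

One molecule stands on the right, the beta-lactone, built on a four-membered ring. Its ring atoms, in order, are C2, C3, O1 and C4. C3 is a carbonyl carbon whose oxygen lies outside the ring. C2 bears the ethyl and methyl groups, and C4 bears the hydrogen and the isopropyl group. The drawing specifies the configuration at both C2 and C4.

Each reaction energy is taken between the separate, relaxed molecules of the two sides; both levels are run on one set of geometries, from B3LYP-D3(BJ)/def2-SVP; all energies are electronic energies in the gas phase.

This step's reaction energy is -33.4 kcal/mol at M06-2X/def2-TZVP and -35.7 kcal/mol at ωB97M-V/def2-TZVP; the shift is -2.3 kcal/mol.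

Within the class, over 383 counted steps, the same change of level shifts the reaction energy by -1.7 kcal/mol in the median, by -2.2 kcal/mol to -1.2 kcal/mol in eight of ten; among those counted, this step lies under that span.

Given a further step of the class, take 1.7 kcal/mol off its reaction energy at M06-2X/def2-TZVP to estimate the one at ωB97M-V/def2-TZVP, with a margin of 0.5 kcal/mol, as far as that span reaches from the median; what the margin covers is the shift's spread among the counted steps, not the error of either level.

Worked on this step, -33.4 kcal/mol less 1.7 kcal/mol makes -35.1 kcal/mol; the calculation at ωB97M-V/def2-TZVP has -35.7 kcal/mol, a gap of 0.6 kcal/mol, outside the margin.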